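`FC(F)(F)[C:7]#[N+:1][O-:6].C/[CH:8]=[CH:2]\Cl`

Five atoms carry all the change in this step: O6, N1 and C7 of `FC(F)(F)[C:7]#[N+:1][O-:6]`, and C8 and C2 of `C/[CH:8]=[CH:2]\Cl`. At the saddle point these reacting atoms form a ring of five. Reading the drawn structures, C7 bears the trifluoromethyl group and is triply bonded to N1, which holds the formal positive charge; O6 holds the negative one. In the alkene, C8 bears the methyl group and C2 the chlorine.

Two new bonds are needed to reach `C[C@@H:8]1[C:7](C(F)(F)F)=[N:1][O:6][C@@H:2]1Cl`. C7-C8 forms, and O6-C2 forms. C7-N1 drops to a double bond, and C8-C2 drops to a single bond. In the product the methyl group on C8 sits next to the carbon with the trifluoromethyl group, and the chlorine on C2 sits next to the ring oxygen.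

The geometries of the saddle point and of the minima on both sides were optimised at B3LYP-D3(BJ)/def2-SVP in the gas phase; each further level is a single point on those geometries. For anyone planning around a barrier from a paper, the practical questions are these. How high is the climb to this saddle point? How does the figure differ when the energy is taken at another level? What does each level say about the energy of ring closure?

A word on bookkeeping comes before any figure: energies are given in electronic energy at B3LYP-D3(BJ)/def2-SVP in the gas phase, unless something else is named, and a barrier is counted from the separated molecules.

The differences are taken one level at a time. In the calculation, going from B3LYP-D3(BJ)/def2-SVP to M06-2X/6-311+G(d,p)//B3LYP-D3(BJ)/def2-SVP, in electronic energy in the gas phase, raises the barrier, counted from the separated molecules, by 4.6 kcal/mol. For the third level, going from B3LYP-D3(BJ)/def2-SVP to PBE0-D3(BJ)/def2-TZVP//B3LYP-D3(BJ)/def2-SVP, in electronic energy in the gas phase, raises the barrier, counted from the separated molecules, by 3.1 kcal/mol.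

Now the barriers themselves, in the same order of levels: with the saddle point and the minima on both sides kept as optimised at B3LYP-D3(BJ)/def2-SVP, the barrier in electronic energy above the separated molecules in the gas phase comes to 8.6 kcal/mol at B3LYP-D3(BJ)/def2-SVP, 13.1 kcal/mol at M06-2X/6-311+G(d,p) and 11.7 kcal/mol at PBE0-D3(BJ)/def2-TZVP.

The ring closure itself is next. The optimisation level yields a reaction energy in electronic energy between the separate, relaxed molecules of the two sides at B3LYP-D3(BJ)/def2-SVP in the gas phase that comes to -49.2 kcal/mol. The first single point has a reaction energy in electronic energy between the separate, relaxed molecules of the two sides at M06-2X/6-311+G(d,p)//B3LYP-D3(BJ)/def2-SVP in the gas phase that comes to -57.3 kcal/mol. The other single point has a reaction energy in electronic energy between the separate, relaxed molecules of the two sides at PBE0-D3(BJ)/def2-TZVP//B3LYP-D3(BJ)/def2-SVP in the gas phase that comes to -52.2 kcal/mol.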